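I start with the drawing. The diazo compound `[N-]=[N+]=Cc1ccc(Cl)cc1` meets the alkyne `C#CC(F)F`, and the reaction as drawn is `Clc1ccc([CH:4]=[N+:7]=[N-:3])cc1.FC(F)[C:1]#[CH:5]>>FC(F)[C:1]1=[CH:5][N:3]=[N:7][C@H:4]1c1ccc(Cl)cc1`. I read off two new bonds: C4-C1 forms and N3-C5 forms. They close a five-membered ring. The difluoromethyl group stands on C1, an atom that gains a bond. I see two fluorine atoms on the carbon joined to C1. The cyanomethyl member carries its group at that same place, and its alkyne is `[CH:5]#[C:1]CC#N`. There a methylene carbon stands between C1 and the cyano group. That is the one change.

Now the forecast from the structures alone. The forecaster reasoned that the filled orbital of the diazo partner would meet the empty orbital of the alkyne. It reasoned that the barrier would fall as the alkyne became poorer in electrons. The forecaster argued that both groups would pull density out of the triple bond without conjugating with it. It thought the methylene carbon would weaken the pull of the cyano group. The forecaster expected the difluoromethyl member to have the lower barrier. It guessed a figure for the gap as well.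

What follows is electronic energy at ωB97M-V/def2-TZVP on geometries from B3LYP-D3(BJ)/def2-SVP in the gas phase, with each barrier counted from the separated molecules, wherever nothing else is named. On the ordering of the two members, the blind forecast that the difluoromethyl member would have the lower barrier holds: the barrier in electronic energy above the separated molecules at ωB97M-V/def2-TZVP//B3LYP-D3(BJ)/def2-SVP in the gas phase for the difluoromethyl member, 11.3 kcal/mol, is lower than that for the cyanomethyl member, 12.7 kcal/mol. The blind forecast of 1.2 kcal/mol for the gap by which the difluoromethyl member would lie below the other, both barriers taken in electronic energy above the separated molecules at ωB97M-V/def2-TZVP//B3LYP-D3(BJ)/def2-SVP in the gas phase, came out 0.2 kcal/mol too small, which counts as a hit. Written from one member to the other, the barrier in electronic energy above the separated molecules at ωB97M-V/def2-TZVP//B3LYP-D3(BJ)/def2-SVP in the gas phase of the difluoromethyl member lies 1.4 kcal/mol below that of the cyanomethyl member.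

I turn to the transition states. The charges are IAO charges and the bond orders are of Wiberg's kind, in the IAO basis, at B3LYP-D3(BJ)/def2-SVP. The transition state is early in both members. The changed group stands on C1. The bond to ask about is C4-C1, then N3-C5. At the transition state of the difluoromethyl member, C4-C1 and N3-C5 are about equally far along. Across the pair, the two members are about the same in the share of its change in bond order that C4-C1 has made, the share of its change in bond order that N3-C5 has made, the charge on C4 and the charge on N3, all at the transition state.

That leaves the two alkyne carbons. I take the one that carries the group: the charge on C1 at the transition state of the cyanomethyl member, -0.07 e, is more positive than that at the transition state of the difluoromethyl member, -0.11 e. Its partner in the triple bond is C5, and the charge on C5 at the transition state of the cyanomethyl member, -0.23 e, is more negative than that at the transition state of the difluoromethyl member, -0.20 e.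

Where does the step end? The reaction energy in electronic energy between the separate, relaxed molecules of the two sides at ωB97M-V/def2-TZVP//B3LYP-D3(BJ)/def2-SVP in the gas phase for the difluoromethyl member, -56.5 kcal/mol, is lower than that for the cyanomethyl member, -55.3 kcal/mol. I close on the energies from the geometry calculation: the barrier in electronic energy above the separated molecules at B3LYP-D3(BJ)/def2-SVP in the gas phase for the cyanomethyl member, 9.1 kcal/mol, is higher than that for the difluoromethyl member, 7.3 kcal/mol.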